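`C[C:7](=[O:3])[C-:6](C)[N+:5]#[C:4]C(F)(F)F`

A methyl group sits on C6 and another on C7, and a trifluoromethyl group sits on C4, in the step `C[C:7](=[O:3])[C-:6](C)[N+:5]#[C:4]C(F)(F)F>>C[c:7]1[o:3][c:4](C(F)(F)F)[n:5][c:6]1C`. C7 also carries the carbonyl oxygen O3. C6 bears the formal negative charge and is bonded to N5, which has the formal positive charge and a triple bond to C4. As drawn, from left to right, this step is a ring closure of a C-acyl nitrile ylide to an oxazole. In the drawn product O3 is bonded to C4, and C4-O3 closes a five-membered ring of O3, C4, N5, C6 and C7. C7-O3 drops to a single bond, C4-N5 drops to a double bond and C6-C7 gains double-bond character.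

A chemist planning around this step has plain questions. How high is the barrier to that ring closure, and what is the reaction energy? How far do those two numbers differ from one level of theory to the next? The saddle point and the minima on both sides were optimised at B3LYP-D3(BJ)/def2-SVP, and every other level here is a single point on those structures.

Unless something else is named, barriers are counted from the reactant at its lowest located minimum and given in electronic energy, in the gas phase, at B3LYP-D3(BJ)/def2-SVP. The ring closure has a 5.9 kcal/mol barrier at B3LYP-D3(BJ)/def2-SVP in the gas phase, in electronic energy, above the reactant at its lowest located minimum. The step as a whole comes with a reaction energy of -41.5 kcal/mol at B3LYP-D3(BJ)/def2-SVP in the gas phase, in electronic energy, between the reactant and the product, each at its lowest located minimum.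

Now the basis set changes and the functional stays. Here the ring closure has a 5.4 kcal/mol barrier at B3LYP-D3(BJ)/6-31G(d)//B3LYP-D3(BJ)/def2-SVP in the gas phase, in electronic energy, above the reactant at its lowest located minimum. The step as a whole comes with a reaction energy of -42.3 kcal/mol at B3LYP-D3(BJ)/6-31G(d)//B3LYP-D3(BJ)/def2-SVP in the gas phase, in electronic energy, between the reactant and the product, each at its lowest located minimum. With B3LYP-D3(BJ)/def2-SVP as the reference, B3LYP-D3(BJ)/6-31G(d)//B3LYP-D3(BJ)/def2-SVP moves the barrier, counted from the reactant at its lowest located minimum, by no more than 0.5 kcal/mol, in electronic energy in the gas phase: the two values count as about the same.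

Next the functional changes and the basis set stays. The ring closure now has a 7.0 kcal/mol barrier at M06-2X/6-31G(d)//B3LYP-D3(BJ)/def2-SVP in the gas phase, in electronic energy, above the reactant at its lowest located minimum. For the step as a whole the calculation gives a reaction energy of -50.4 kcal/mol at M06-2X/6-31G(d)//B3LYP-D3(BJ)/def2-SVP in the gas phase, in electronic energy, between the reactant and the product, each at its lowest located minimum. With B3LYP-D3(BJ)/def2-SVP as the reference, M06-2X/6-31G(d)//B3LYP-D3(BJ)/def2-SVP gives a barrier, counted from the reactant at its lowest located minimum, that is 1.1 kcal/mol higher, in electronic energy in the gas phase.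

That second functional also comes with another basis set. The ring closure then has an 8.2 kcal/mol barrier at M06-2X/def2-TZVP//B3LYP-D3(BJ)/def2-SVP in the gas phase, in electronic energy, above the reactant at its lowest located minimum. The step as a whole comes with a reaction energy of -47.5 kcal/mol at M06-2X/def2-TZVP//B3LYP-D3(BJ)/def2-SVP in the gas phase, in electronic energy, between the reactant and the product, each at its lowest located minimum. With B3LYP-D3(BJ)/def2-SVP as the reference, M06-2X/def2-TZVP//B3LYP-D3(BJ)/def2-SVP gives a barrier, counted from the reactant at its lowest located minimum, that is 2.3 kcal/mol higher, in electronic energy in the gas phase.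

A third functional remains, with two basis sets. The first pairing puts a 5.8 kcal/mol barrier at ωB97X-D/def2-SVP//B3LYP-D3(BJ)/def2-SVP in the gas phase, in electronic energy, above the reactant at its lowest located minimum on the ring closure. The step as a whole comes with a reaction energy of -48.9 kcal/mol at ωB97X-D/def2-SVP//B3LYP-D3(BJ)/def2-SVP in the gas phase, in electronic energy, between the reactant and the product, each at its lowest located minimum. With B3LYP-D3(BJ)/def2-SVP as the reference, ωB97X-D/def2-SVP//B3LYP-D3(BJ)/def2-SVP moves the barrier, counted from the reactant at its lowest located minimum, by no more than 0.1 kcal/mol, in electronic energy in the gas phase: the two values count as about the same. The second pairing puts a 6.7 kcal/mol barrier at ωB97X-D/def2-TZVP//B3LYP-D3(BJ)/def2-SVP in the gas phase, in electronic energy, above the reactant at its lowest located minimum on the ring closure. The step as a whole comes with a reaction energy of -46.5 kcal/mol at ωB97X-D/def2-TZVP//B3LYP-D3(BJ)/def2-SVP in the gas phase, in electronic energy, between the reactant and the product, each at its lowest located minimum. With B3LYP-D3(BJ)/def2-SVP as the reference, ωB97X-D/def2-TZVP//B3LYP-D3(BJ)/def2-SVP moves the barrier, counted from the reactant at its lowest located minimum, by no more than 0.8 kcal/mol, in electronic energy in the gas phase: the two values count as about the same.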